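Here is the drawing: `COC(C[C:2](C)=[O+:1][BH3-:4])OC>>COC(C[C@@H:2](C)[O:1][BH2:4])OC`. The forecaster thought that boron bound to O1 would put a strong positive polarization on C2. It reasoned that a hydride on B4 would be held in a four-atom frame with O1 and C2.

Now I read the drawing for myself. B4 sits on O1 and carries three hydrogens, H4 among them. O1 is doubly bonded to C2 and bears a formal plus charge. B4 bears a formal minus charge. C2 also carries a methyl group and a methylene group. That methylene group leads on to a carbon with two methoxy groups. None of the bonds of that carbon changes in the drawing, so I set it aside. The arrow asks for these changes. H4-C2 forms. B4-H4 breaks. C2-O1 drops to a single bond. On the right, C2 is a stereocentre with the former H4 on it, and B4 stands on O1 with its two remaining hydrogens.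

The step drawn here, read from left to right, is a hydride shift from boron to carbon in the Lewis adduct of a borane and a carbonyl compound.

The forecaster reasoned that the step should be strongly exothermic. It argued that a strong boron-oxygen bond and a carbon-hydrogen bond would be gained. It argued that only a weak boron-hydrogen bond and the pi part of the carbon-oxygen bond would be paid for them. From such a step it expected an early transition state. It expected the boron-hydrogen bond to be only moderately stretched there. It expected the new carbon-hydrogen bond to be still long. It thought the hydride would already be positioned over the electrophilic carbon, and that this should keep the barrier down.

Now the calculation, one question at a time. I fix my order now: the bond that breaks, the bond that forms, the motion, the bond orders, the charges, the energies.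

Is there a proper saddle to talk about? The optimised structure has a single imaginary frequency of 132i cm-1.

I take the bond that must break, and I want both of its ends in view. The path opens with B4-H4 measuring 1.23 Å at the reactant end of the path. I move along the path and find B4-H4 measuring 1.23 Å at the transition state. The forecast of 1.36 Å for B4-H4 came out 0.13 Å too long.

Now the bond that must form. The path closes with H4-C2 measuring 1.10 Å at the product end of the path. I go back along the path and find H4-C2 measuring 2.21 Å at the transition state. The forecast of 1.48 Å for H4-C2 came out 0.73 Å too short.

What does the imaginary mode move? Of the stretching of the two forming and breaking bonds in the imaginary mode, H4-C2 makes up 100%. Of the stretching of the two forming and breaking bonds in the imaginary mode, B4-H4 makes up 0%.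

Lengths are one measure. Bond orders are the other, and they need their convention: the charges are IAO charges and the bond orders are of Wiberg's kind, in the IAO basis, at B3LYP-D3(BJ)/def2-SVP. The calculation gives a B4-H4 bond order of 0.93 at the transition state and an H4-C2 bond order of 0.03. The two bonds around O1 carry a C2-O1 bond order of 1.54 and a B4-O1 bond order of 0.47.

How far has each changing bond come? H4-C2 has covered 1% of the way to its product bond order. B4-H4 has covered 3% of the way to its product bond order. On average the two forming and breaking bonds stand at 2% of their change in bond order. Where does that place the saddle on the path? The blind forecast that the transition state would be early holds: the transition state is early. B4-H4 and H4-C2 are about equally far along at the transition state.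

Charges next, atom by atom, each beside its own start. On the boron side the path opens with B4 with a charge of -0.27 e at the reactant end of the path and comes to B4 with a charge of -0.19 e at the transition state. At the carbon it opens with C2 with a charge of 0.42 e at the reactant end of the path and comes to C2 with a charge of 0.47 e at the transition state. The hydrogen in transit opens as H4 with a charge of -0.04 e at the reactant end of the path and comes to H4 with a charge of -0.03 e at the transition state.

Energies stand at the end of my list, and I fix their convention before I use one: barriers are counted from the reactant at its lowest located minimum; unless something else is named they are given in electronic energy, in the gas phase, at ωB97M-V/def2-TZVP//B3LYP-D3(BJ)/def2-SVP. The two sides of the step come with a -32.8 kcal/mol reaction energy in electronic energy between the separate, relaxed molecules of the two sides at ωB97M-V/def2-TZVP//B3LYP-D3(BJ)/def2-SVP in the gas phase.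

Then the medium, one solvent at a time. Going from the gas phase to the SMD (solvation model based on density) continuum model of toluene at B3LYP-D3(BJ)/def2-SVP, in electronic energy, raises the barrier, counted from the reactant at its lowest located minimum, by 1.2 kcal/mol. Going from the gas phase to the SMD (solvation model based on density) continuum model of acetonitrile at B3LYP-D3(BJ)/def2-SVP, in electronic energy, raises the barrier, counted from the reactant at its lowest located minimum, by 2.7 kcal/mol.

Now the height itself, level by level. The barrier in electronic energy above the reactant at its lowest located minimum in the gas phase, always with the saddle point and the minima on both sides as optimised at B3LYP-D3(BJ)/def2-SVP, comes to 17.5 kcal/mol at B3LYP-D3(BJ)/def2-SVP, 14.5 kcal/mol at M06-2X/6-311+G(d,p), 15.8 kcal/mol at M06-2X/6-31G(d), 14.9 kcal/mol at M06-2X/def2-TZVP and 15.1 kcal/mol at ωB97M-V/def2-TZVP. The blind forecast of 9.0 kcal/mol for the barrier in electronic energy above the reactant at its lowest located minimum at ωB97M-V/def2-TZVP//B3LYP-D3(BJ)/def2-SVP in the gas phase came out 6.1 kcal/mol too low.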